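Drawn structures first: `Cc1cc(OC[C@@H]2[C@H]3CC[C@H](c4ccc(C(=O)O)o4)O[C@H]3C[C@H]2[OH:7])ccc1Cl.CC(C)[C:5](=O)[n+:9]1ccc(N2CCCC2)cc1.CC(C)C(=O)[O-:4]>>Cc1cc(OC[C@@H]2[C@H]3CC[C@H](c4ccc(C(=O)O)o4)O[C@H]3C[C@H]2[O:7][C:5](=O)C(C)C)ccc1Cl.CC(C)C(=O)[OH:4].c1c[n:9]ccc1N1CCCC1`. The substrate carries its hydroxyl group, O7 with H7, on a five-membered carbocycle. That ring is fused to a six-membered ring holding one oxygen, and the six-membered ring bears a furan with a carboxylic acid group. A side chain on the carbocycle ends in an aryl ether, and its benzene ring has a chlorine and a methyl group. In the isobutyryl pyrrolidinopyridinium, the carbonyl carbon C5 sits on the ring nitrogen N9, which carries the positive charge. The ring position opposite N9 bears a pyrrolidine ring. The isobutyrate carries the negative charge on O4. Reading across the arrow, O7-C5 and H7-O4 form, while C5-N9 and O7-H7 break.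

The step is an acyl transfer from an acyl pyridinium ion to an alcohol, with a carboxylate taking the proton.

The forecaster was given the drawings, the bonds that change, the method and what was asked, but no number. The forecaster pictured the reactants in the gas phase as a tight ion pair, with the carboxylate bound to the cationic ring. It thought the carboxylate would have to give up some of that contact to reach the transition state, and that this cost should limit how low the barrier could be. The forecaster judged the acyl pyridinium a very strong electrophile and expected neutralisation of charge to run downhill throughout. It reasoned that the pyrrolidino group should reduce the electrophilicity of C5 and make N9 a somewhat poorer leaving group. The forecaster concluded with one figure for the barrier from these points.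

On the geometry, the forecaster assumed that proton removal should assist the addition of oxygen to carbon. It thought a neutral alcohol would be a poor nucleophile, so that the proton should be substantially shifted toward O4 when the new bond formed. It expected O7-H7 to be clearly stretched beyond its normal length, with the proton nearly shared. The forecaster reasoned that O7 would gain alkoxide character and would need to come only moderately close to C5. It expected the forming O7-C5 bond to be fairly advanced but long.

Now the calculation. Behind the coordinates and energies stands a neural network potential, OrbMol v2. The potential approximates ωB97M-V with def2-TZVPD. A small network taught on like steps at the potential's target DFT level adjusted the electronic energies and left the geometries unchanged. Numbers mean gas-phase electronic energy, measured from the reactant-side minimum; in that minimum the molecules form a single complex. Wiberg bond orders are those of GFN2-xTB.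

For the two bonds that break, the calculation yields C5-N9 of length 1.48 Å at the reactant end and an O7-H7 distance of 0.99 Å at the reactant end of the path. Now the new carbon-oxygen bond, with an O7-C5 distance of 1.96 Å at the saddle point. The forecast of 1.70 Å for O7-C5 is 0.26 Å shorter than the calculated value. The ester in the product has O7-C5 of length 1.35 Å at the end of the path.

The bond between O7 and H7 shows O7-H7 of length 1.13 Å in the transition state. The guess of 1.20 Å for O7-H7 is 0.07 Å longer than the calculated value. On the far side of H7, the saddle point has an H7-O4 length of 1.32 Å at the saddle, and the isobutyric acid formed in the step has H7-O4 measuring 0.99 Å at the path's product end. The bond to the pyridine nitrogen comes in as a C5-N9 distance of 1.52 Å in the transition state.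

How far has each bond changed? The two forming bonds show O7-C5 with a bond order of 0.33 and H7-O4 with a bond order of 0.30. The two breaking bonds show C5-N9 with a bond order of 0.85 and O7-H7 with a bond order of 0.52.

Now the energies. The step as drawn carries a -18.1 kcal/mol reaction energy, from start to end of the path, with the products together as one complex. How high is the saddle point? The reactants face a 17.0 kcal/mol barrier. The blind guess of 13.0 kcal/mol for the barrier lies 4.0 kcal/mol under the calculated value. A single conformer and arrangement of the partners was followed, and a lower one may exist. The electronic energies include no zero-point energy, while a hydrogen moves in this step. Not drawn is a hydrogen bond at the end, from the former H7 to a bridging oxygen (four bonds from O7). The path ends with the pyridine off the carbon, and a shallow adduct in between cannot be ruled out at the reference level.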